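Notes to self: read the groups off the drawing. In `Br[c:8]1[cH:2][cH:1]o[cH:7]1` the bromine stands on C8, and C8 is bonded to C7, a ring carbon that also carries the ring oxygen. C1, the other carbon on that oxygen, has a hydrogen and is bonded to C2, which has a hydrogen too. In `CC[C:6](C)=[S:4]` the carbon C6 carries a methyl and an ethyl group, and its double bond goes to S4.

The step as drawn: `Br[c:8]1[cH:2][cH:1]o[cH:7]1.CC[C:6](C)=[S:4]>>CC[C@:6]1(C)[C@H:1]2O[C@H:7]([C:8](Br)=[CH:2]2)[S:4]1`. C1-C6 forms and C7-S4 forms. C6-S4 drops to a single bond, C1-C2 and C8-C7 each drop to a single bond, and C2-C8 rises to a double bond. In the product S4 is bonded to C7, next to the bromine-bearing C8, and C6 is bonded to C1, with its methyl and ethyl groups in place; the ring oxygen remains bonded to both C1 and C7. The step drawn here, read from left to right, is a hetero-Diels-Alder reaction of a diene with a thiocarbonyl compound.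

The saddle point and the minima on both sides were optimised at B3LYP-D3(BJ)/def2-SVP in gas phase. At the saddle point the reacting atoms form a ring of six atoms, and the shape is endo, with ethyl as the reference group. Every other level here is a single point on those geometries.

How high is the barrier at the geometry's own level, and what is the reaction energy there? What do the other two levels give for this saddle point, and how far does the barrier shift at each?

Convention for these notes: unless the sentence names something else, read every energy as electronic energy at B3LYP-D3(BJ)/def2-SVP in the gas phase and every barrier as measured from the separated molecules. For this saddle point the calculation finds a barrier that comes to 8.7 kcal/mol above the separated molecules, in electronic energy at B3LYP-D3(BJ)/def2-SVP in the gas phase. The whole step carries a reaction energy that comes to -11.1 kcal/mol between the separate, relaxed molecules of the two sides, in electronic energy at B3LYP-D3(BJ)/def2-SVP in the gas phase.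

Next level: B3LYP/6-31G(d). Here the saddle point comes out with a barrier that comes to 19.1 kcal/mol above the separated molecules, in electronic energy at B3LYP/6-31G(d)//B3LYP-D3(BJ)/def2-SVP in the gas phase. For the two sides of the step, the single points give a reaction energy that comes to -1.0 kcal/mol between the separate, relaxed molecules of the two sides, in electronic energy at B3LYP/6-31G(d)//B3LYP-D3(BJ)/def2-SVP in the gas phase. From B3LYP-D3(BJ)/def2-SVP to B3LYP/6-31G(d)//B3LYP-D3(BJ)/def2-SVP the barrier, counted from the separated molecules, rises by 10.4 kcal/mol; both barriers are in electronic energy in the gas phase.

The remaining level is ωB97M-V/def2-TZVP. The saddle point now carries a barrier that comes to 12.5 kcal/mol above the separated molecules, in electronic energy at ωB97M-V/def2-TZVP//B3LYP-D3(BJ)/def2-SVP in the gas phase. For the two sides, these single points return a reaction energy that comes to -14.5 kcal/mol between the separate, relaxed molecules of the two sides, in electronic energy at ωB97M-V/def2-TZVP//B3LYP-D3(BJ)/def2-SVP in the gas phase. From B3LYP-D3(BJ)/def2-SVP to ωB97M-V/def2-TZVP//B3LYP-D3(BJ)/def2-SVP the barrier, counted from the separated molecules, rises by 3.8 kcal/mol; both barriers are in electronic energy in the gas phase.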